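`O=[C:9]1[O:5][C@@H:10]2[CH:11]=[CH:8][C@@:4]1(C(F)(F)F)[C:1](C(F)(F)F)=[CH:2]2>>O=[C:9]=[O:5].FC(F)(F)[c:4]1[cH:8][cH:11][cH:10][cH:2][c:1]1C(F)(F)F`

`COB(OC)[C:1]1=[CH:2][C@H:10]2[O:5][C:9](=O)[C@:4]1(C(F)(F)F)[CH:8]=[CH:11]2>>O=[C:9]=[O:5].COB(OC)[c:1]1[c:4](C(F)(F)F)[cH:8][cH:11][cH:10][cH:2]1`

Each of the two reactions drawn here, read from left to right, is a retro-Diels-Alder loss of carbon dioxide from the bicyclic adduct of a 2-pyrone and an alkyne.

What stays the same in both reactions: the bicyclic core and the two bonds that break. Each reactant, in the trifluoromethyl member and in the dimethoxyboryl member alike, is a bicyclic lactone, with two bridgehead carbons joined by three bridges of two atoms each. Here C4 and C10 are the bridgeheads. Bridge one is the lactone unit: carbonyl carbon C9 sits on C4, and ring oxygen O5 sits on C10. Bridge two is an alkene, C8 and C11, with C8 on C4 and C11 on C10. Bridge three is another alkene, C1 and C2, with C1 on C4 and C2 on C10. C4 carries a trifluoromethyl group in both members.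

C4-C9 breaks and C10-O5 breaks; no new bond forms between labelled atoms. C9 leaves with O5 and the carbonyl oxygen as carbon dioxide. The six carbons C4, C8, C11, C10, C2 and C1 remain as a benzene ring.

The one group changed sits on C1: trifluoromethyl in the trifluoromethyl member, dimethoxyboryl in the dimethoxyboryl member. No breaking bond ends at C1 itself; it is the direct neighbour of C4, an end of C4-C9. The benzene ring of the trifluoromethyl member has trifluoromethyl groups on both C4 and C1. That of the dimethoxyboryl member has trifluoromethyl on C4 and dimethoxyboryl on C1.

Both members' barriers are counted from the reactant at its lowest located minimum; one set of geometries, from B3LYP-D3(BJ)/def2-SVP, serves both kinds of energy, and the harmonic frequencies come from there too; the numbers compared are barriers at B3LYP-D3(BJ)/def2-SVP in the gas phase; no lower barrier is named where the two lie within 1.0 kcal/mol; a zero-point-corrected energy holds the electronic energy and the zero-point energy of the harmonic vibrations.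

In electronic energy the calculation gives 15.0 kcal/mol for the trifluoromethyl member and 13.7 kcal/mol for the dimethoxyboryl member: the two lie 1.3 kcal/mol apart, and the dimethoxyboryl member has the lower barrier.

In the zero-point-corrected energy, the trifluoromethyl member has a barrier of 13.2 kcal/mol and the dimethoxyboryl member one of 12.1 kcal/mol; the gap is 1.1 kcal/mol, and the lower barrier is the dimethoxyboryl member's.

The change from electronic energy to the zero-point-corrected energy moves the trifluoromethyl member's barrier by -1.8 kcal/mol and the dimethoxyboryl member's by -1.6 kcal/mol; the dimethoxyboryl member's barrier less the trifluoromethyl member's makes a gap of -1.3 kcal/mol before the change and of -1.1 kcal/mol after, a move of 0.2 kcal/mol.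

For the 329 pairs counted in this class, which 247 reactions make up, barriers move by 1.7 kcal/mol in the median, gaps by 0.1 kcal/mol, each taken without its sign; in eight of ten pairs the gap moves by 0.2 kcal/mol at most; 129 of the pairs have a gap that is called in electronic energy: in the zero-point-corrected energy the order is kept in 123 of these, turned round in none and too close to call in 6; the class's count takes in this pair too.

Turning to a further pair of the class, the gap in electronic energy stands for the gap in the zero-point-corrected energy, give or take 0.2 kcal/mol in eight cases of ten; the barriers themselves move at least twice as far: 1.7 kcal/mol in the median against 0.1 kcal/mol; how true the harmonic treatment is lies outside these numbers.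

This pair's own move of the gap, 0.2 kcal/mol, lies within the 0.2 kcal/mol that covers eight cases of ten; the order of the two holds, with the dimethoxyboryl member the lower in electronic energy as in the zero-point-corrected energy.

How often such an estimate holds was counted on some computed cases of the class; for further cases it may hold less often.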